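`CCOc1cc[c:6]([O:7]/[C:2](C(F)(F)F)=[N:9]/C)cc1`

C6-N9 has to be made and C6-O7 has to be broken, and you can read both off the reaction as drawn: `CCOc1cc[c:6]([O:7]/[C:2](C(F)(F)F)=[N:9]/C)cc1>>CCOc1cc[c:6]([N:9](C)[C:2](C(F)(F)F)=[O:7])cc1`. As drawn, from left to right, this step is a Chapman rearrangement.

What is the reactant? You are looking at an aryl imidate: a benzene ring whose carbon C6 carries O7, and O7 links that ring to C2. What does C2 carry? It has three partners: O7 through a single bond, N9 through a double bond, and a trifluoromethyl group. N9 carries a methyl group besides C2. On the ring, the carbon para to C6 bears an ethoxy group, and C6 itself has no hydrogen.

And the product? It is an amide. N9 has three partners there, namely C6, C2 and its methyl group, while C2 bears the trifluoromethyl group and a double bond to O7.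

Now read O7, C2 and N9 as a chain of three atoms with C2 in the middle. C6 passes from one end of that chain to the other, from O7 to N9. What happens inside the chain? O7-C2 rises to a double bond. C2-N9 drops to a single bond.

Every barrier here is an electronic energy at B3LYP-D3(BJ)/def2-SVP; every structure stays as optimised in the gas phase; a solvent model changes the energy alone; every barrier is taken from the reactant at its lowest located minimum. For this step the calculation gives a barrier of 45.8 kcal/mol in the gas phase and of 44.0 kcal/mol in a conductor-like polarizable continuum model of acetonitrile: a change of -1.8 kcal/mol. Across the 151 steps counted in this class, the barrier shifts by a median of -2.1 kcal/mol, in eight of ten steps by -3.5 kcal/mol to -1.1 kcal/mol; this step belongs to those counted and lies within that span. As for a further step of this class, the barrier in the gas phase less 2.1 kcal/mol serves as the estimate of the one in the conductor-like model of acetonitrile, the margin being 1.4 kcal/mol (so far does the span reach from its median); what the margin covers is the shift's spread among the counted steps, not a model's error; the margin of this class is larger than half of its median shift (1.4 kcal/mol against 2.1 kcal/mol): in eight of ten counted steps the barrier shifts the same way, by -3.5 kcal/mol at one end and -1.1 kcal/mol at the other. Carried out on this step, the rule gives 45.8 kcal/mol less 2.1 kcal/mol, that is 43.7 kcal/mol, beside 44.0 kcal/mol computed in the conductor-like model of acetonitrile, so that 0.3 kcal/mol lies between the two, inside the margin; with nothing taken off the gap would be 1.8 kcal/mol.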